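A: As drawn: `O=C(O)[C@@H]1[C@H](O)CC[N:9](C1)CCC=C(c1ccccc1)c1ccccc1.[Br:7][CH2:3]C=C>>C=C[CH2:3][N@@+:9]1(CCC=C(c2ccccc2)c2ccccc2)CC[C@@H](O)[C@@H](C(=O)O)C1.[Br-:7]`. N9 is a ring nitrogen with three carbons on it: two ring methylenes and a chain of two methylenes ending in an alkene, whose other carbon bears two phenyl groups. C3 is a methylene with Br7 on one side and a vinyl group on the other.

B: And the rest of the substrate?

A: Its ring has six atoms. A carboxylic acid group stands on a ring carbon one methylene away from N9, and a hydroxyl group stands on the neighbouring ring carbon.

B: Which bonds change?

A: N9-C3 forms and C3-Br7 breaks. In the product N9 bears a formal positive charge and four carbons, and bromide stands apart as an ion.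

As drawn, the step is a displacement of halide from an alkyl halide by a tertiary amine.

B: What does C3-Br7 measure in the allyl bromide?

A: The computation shows C3-Br7 measuring 1.96 Å at the start of the path.

B: And the two bonds at the saddle point, with the angle at C3?

A: The optimised structure has an N9-C3 separation of 1.98 Å and C3-Br7 at 2.57 Å in the transition state, with N9-C3-Br7 at 165° in the transition structure.

B: How far has each bond changed there?

A: Here Wiberg bond orders and charges are from GFN2-xTB. That gives N9-C3 with a bond order of 0.36 in the transition state and C3-Br7 with a bond order of 0.44.

B: Which way does electron density move between the two partners?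

A: The substrate has given up charge at the transition state, and the allyl bromide has taken up charge at the transition state.

B: How high is the step?

A: For the height, barriers start from the complex of both partners, as gas-phase electronic energy, save where noted. Both geometries and energies were taken from a neural network potential, OrbMol v2. This step carries a 26.2 kcal/mol barrier. The path was followed from a single starting conformer. The potential aims to copy ωB97M-V in def2-TZVPD.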